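`O=[C:9](CO)[CH:8]=[O:6]`

The bond to be made is C9-O6 and the bond to be broken is C9-C8, in the reaction `O=[C:9](CO)[CH:8]=[O:6]>>O=[C:9](CO)[O+:6]=[CH-:8]`. A class here gathers steps in which the same bonds change; in this step a carbon-oxygen bond forms and a carbon-carbon bond breaks; its fellow members are steps that start from one molecule, from two public data sets, recomputed here. Of a structure only the changing bonds, and which of them have an atom in common, decide on membership; 9 non-hydrogen atoms is the largest member's size. The reactant `[O:6]=[CH:8][C:9](=O)CO` is an open chain of three carbons and carries no formal charge. At one end stands an aldehyde group, in which C8 bears one hydrogen and a double bond to O6. C8 is joined directly to C9, the carbonyl carbon of a ketone group. Besides C8, C9 bears its own doubly bonded oxygen, which has no label, and a hydroxymethyl group that ends the chain. O6 reaches C9 in the reactant only through C8, two bonds away. At the saddle point C9, C8 and O6 form a ring of three atoms. The product `[CH-:8]=[O+:6][C:9](=O)CO` has O6 as the new neighbour of C9 in place of C8, and O6 now links the two carbons and bears a formal positive charge. C8 has become a terminal carbon with a formal negative charge and one hydrogen, and C9 now carries two oxygens. Geometries from B3LYP-D3(BJ)/def2-SVP; on them electronic energies in the gas phase, barriers from the minimum at the reactant end of the path. At M06-2X/def2-TZVP this step's barrier is 66.9 kcal/mol, at ωB97M-V/def2-TZVP 66.7 kcal/mol: a move by -0.2 kcal/mol. That move has a median of -0.8 kcal/mol in its class (46 steps computed alike) and runs from -3.0 kcal/mol to +0.3 kcal/mol in eight of ten: this step lies inside that span. A median move of -0.8 kcal/mol is less than the scatter around it: the allowance counts for more than the median; take the barrier at M06-2X/def2-TZVP of a next step computed alike and add the median of its class; the barrier at ωB97M-V/def2-TZVP should lie within 2.2 kcal/mol of that: eight of ten or more of the counted steps lay inside. 0.2 kcal/mol is this step's miss with nothing added, 0.6 kcal/mol its miss with the median added (66.9 kcal/mol gives 66.1 kcal/mol, against 66.7 kcal/mol at ωB97M-V/def2-TZVP); the second is within the allowance; here the barrier at M06-2X/def2-TZVP taken as it is lies nearer than the sum. The 46 steps counted include this step.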